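Which bonds change in `C[C:7](C)=[N+:1]=[N-:5].C[N:6]=[CH2:9]>>C[C:7]1(C)[N:1]=[N:5][N:6](C)[CH2:9]1`, and how does the computed barrier of this step stand among the steps of its class? Two methyl groups sit on C7 of `C[C:7](C)=[N+:1]=[N-:5]`, and one methyl group sits on N6 of `C[N:6]=[CH2:9]`, whose C9 carries two hydrogens. As drawn, from left to right, this step is a 1,3-dipolar cycloaddition of a diazo compound to an imine. The diazo compound is a chain of three atoms, with C7 bonded to N1 and N1 bonded to the terminal nitrogen N5. N1 bears the positive formal charge and N5 the negative one. The imine contributes its double bond between C9 and N6. C7-C9 forms between the two carbons. N5-N6 forms between the two nitrogens. C7-N1 drops to a single bond, and C9-N6 drops to a single bond. The product `C[C:7]1(C)[N:1]=[N:5][N:6](C)[CH2:9]1` is a neutral five-membered ring. Every barrier is taken from the separated molecules; the barriers told here are electronic energies, all at B3LYP-D3(BJ)/def2-SVP; nothing was optimised in a solvent model: the gas-phase geometries are kept, and the energy in such a model is computed on them as they are. For this step a barrier of 10.9 kcal/mol in a conductor-like polarizable continuum model of acetonitrile stands beside one of 10.1 kcal/mol in the SMD (solvation model based on density) continuum model of acetonitrile, a shift of -0.8 kcal/mol with the change of model. Looking at all 65 counted steps of this class, the median shift of the barrier is -0.9 kcal/mol; eight of ten lie between -1.5 kcal/mol and -0.4 kcal/mol; this step is one of the counted; it lies within that span. Where a further step of this class comes in, take 0.9 kcal/mol off the value in the conductor-like model of acetonitrile, and the result estimates that step's barrier in the SMD model of acetonitrile; that estimate has a margin of 0.6 kcal/mol (so far does the span reach from its median); the margin speaks of the shift alone and leaves open whether either model is right; with 0.6 kcal/mol of margin on 0.9 kcal/mol, eight cases of ten share the sign of the shift, while its size runs from -1.5 kcal/mol to -0.4 kcal/mol. With this step's own numbers the rule reads 10.9 kcal/mol less 0.9 kcal/mol, or 10.0 kcal/mol; in the SMD model of acetonitrile the calculation finds 10.1 kcal/mol; the two lie 0.1 kcal/mol apart, inside the margin; with nothing taken off the gap would be 0.8 kcal/mol.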